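The bonds to be made and the double bonds to be given up in `COC(=O)[CH:7]=[N+:6]=[N-:2].CN(C)[CH:9]=[CH2:3]>>COC(=O)[C@H:7]1[N:6]=[N:2][CH2:3][C@@H:9]1N(C)C` are these: C7-C9 forms, N2-C3 forms, C7-N6 drops to a single bond, and C9-C3 drops to a single bond. As drawn, from left to right, this step is a 1,3-dipolar cycloaddition of a diazo compound to an alkene. The first molecule on the left is the diazo compound. C7 carries one hydrogen and a methyl ester group and is double-bonded to N6, which bears the formal plus charge. N6 is double-bonded in turn to N2, the end nitrogen, which bears the formal minus charge. The second molecule on the left is the alkene, with C9 and C3 as its two carbons. C9 carries one hydrogen and a dimethylamino group, and C3 is a methylene end. The right-hand side is one neutral molecule built on a ring of five atoms, running C7, N6, N2, C3, C9 and back to C7. In that ring the two nitrogens are joined by a double bond and carry no formal charge. C7 and C9 are stereocentres in the product, and the drawing fixes the configuration at each of them. Both levels are run on one set of geometries, from B3LYP-D3(BJ)/def2-SVP; the energies are electronic, in the gas phase; by reaction energy is meant the difference between the separate, relaxed molecules of the two sides. For this step the calculation gives a reaction energy of -20.5 kcal/mol at B3LYP-D3(BJ)/def2-SVP and of -27.4 kcal/mol at ωB97M-V/def2-TZVP; the shift is -6.9 kcal/mol. Among the 719 steps counted for this class, shifts run from -7.4 kcal/mol to -4.4 kcal/mol in eight cases of ten, with a median of -5.9 kcal/mol; this step is among those counted and lies inside that span. As to a further step of the class, the estimate of the reaction energy at ωB97M-V/def2-TZVP is the value at B3LYP-D3(BJ)/def2-SVP less 5.9 kcal/mol, usually to within 1.5 kcal/mol (how far that span reaches from its median); such a margin covers the move from one level to the other and says nothing of the error left at the second. This step by the rule: -20.5 kcal/mol less 5.9 kcal/mol comes to -26.4 kcal/mol, where ωB97M-V/def2-TZVP gives -27.4 kcal/mol; the difference, 1.0 kcal/mol, is inside the margin.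

How often such an estimate holds was counted on some computed cases of the class; for further cases it may hold less often.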